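`C=[C:8]([N:6]=[C:7](N)N)[O:2]N`

How far is the barrier of a step like this one corrected, in which direction, and what margin do I keep on a further step of the same sort?

Start from the ring of the reacting atoms at the saddle point, four atoms in all, O2, C7, N6 and C8, in this reaction: `C=[C:8]([N:6]=[C:7](N)N)[O:2]N>>C=[C:8]=[N:6][C:7](N)(N)[O:2]N`. Sorted by what happens to the bonds, this step stands with steps that start from one molecule, from a public data set, recomputed at one level, in which likewise a carbon-oxygen bond forms, a carbon-oxygen bond breaks, a carbon-nitrogen single bond becomes a double bond and a carbon-nitrogen double bond becomes a single bond. In the steps of one class the same bonds change and the same ones share an atom; the members have at most 9 non-hydrogen atoms.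

Now let us read the drawing together. The reactant is one open-chain molecule, a guanidine whose imine nitrogen N6 carries no hydrogen and is joined to a vinyl carbon, C8. C8 has three neighbours: a terminal methylene carbon, held by a double bond, then N6 and O2, each held by a single bond. O2 belongs to an aminooxy group, with an amino nitrogen as its other neighbour. C7, the central carbon of the guanidine, has a double bond to N6 and carries two amino groups. In the step, C8-O2 breaks and the new bond C7-O2 forms. C7-N6 drops to a single bond, and C8-N6 rises to a double bond. The product is a ketenimine: C8 bears two double bonds, one to the methylene carbon and one to N6, and C7 bears four single-bonded neighbours, among them the aminooxy oxygen O2.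

B3LYP-D3(BJ)/def2-SVP, gas phase, for energies, geometries and harmonic frequencies alike; in this class one molecule passes through the saddle point, and both barriers count from the minimum at the reactant end of the path. The zero-point energy is the vibrational energy left at absolute zero; the saddle point's share less the starting point's is added to the electronic barrier. For this step the calculation gives 48.8 kcal/mol in electronic energy and 46.3 kcal/mol with zero-point energy: its correction is -2.5 kcal/mol. In the 66 steps counted for this class the median correction is -2.2 kcal/mol, four in five from -2.8 kcal/mol to -1.3 kcal/mol; this step's correction lies inside that range. An estimate for a further step of the class: its electronic barrier with 2.2 kcal/mol taken off, give or take 0.9 kcal/mol; at least four counted steps in five bear that out. Checked on this step itself: 46.6 kcal/mol from the rule, 46.3 kcal/mol from the calculation, a distance of 0.3 kcal/mol, inside the margin.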